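Look first at what is drawn, as you would at the board. Take `COC(OC)/[CH:6]=[S+:8]/[O-:5]` and `C/[CH:6]=[S+:8]/[O-:5]`. In both, C6 carries a double bond to S8, and S8 carries O5. The other reactant is `FC(F)(F)[C:4]#[C:3]C(F)(F)F`, a triple bond between C4 and C3 with a trifluoromethyl group on each carbon. What differs between the two reactions? One group on C6: dimethoxymethyl in one member, methyl in the other. Where does C6 stand in the reaction? C6-C4 forms and O5-C3 forms, and the product `COC(OC)[C@@H:6]1[S:8][O:5][C:3](C(F)(F)F)=[C:4]1C(F)(F)F` holds a ring of five atoms: C6, S8, O5, C3 and C4. The changed group sits directly on an atom that gains a bond.

What should this change do to the barrier? The forecaster reasoned that two trifluoromethyl groups would make the triple bond electron-poor. It thought that electron flow toward the triple bond would matter most. The forecaster expected a small methyl group to release electrons mildly. It argued that the dimethoxymethyl group would pull electron density from C6. It also expected that group to get in the way of the trifluoromethyl group arriving on C4. The forecaster concluded that both effects should give the methyl member the lower barrier, and it guessed a size for the gap.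

Energies are given in electronic energy at ωB97M-V/def2-TZVP//B3LYP-D3(BJ)/def2-SVP in the gas phase, unless something else is named, and a barrier is counted from the separated molecules. The blind forecast that the methyl member would have the lower barrier holds: the barrier in electronic energy above the separated molecules at ωB97M-V/def2-TZVP//B3LYP-D3(BJ)/def2-SVP in the gas phase for the dimethoxymethyl member, 14.2 kcal/mol, is higher than that for the methyl member, 12.8 kcal/mol. On the size of the gap, the blind forecast of 2.0 kcal/mol for the gap by which the methyl member would lie below the other, both barriers taken in electronic energy above the separated molecules at ωB97M-V/def2-TZVP//B3LYP-D3(BJ)/def2-SVP in the gas phase, came out 0.6 kcal/mol too large, which counts as a hit. Member against member, the barrier in electronic energy above the separated molecules at ωB97M-V/def2-TZVP//B3LYP-D3(BJ)/def2-SVP in the gas phase of the dimethoxymethyl member lies 1.4 kcal/mol above that of the methyl member. Beside that stands a second comparison: the barrier in electronic energy above the separated molecules at B3LYP-D3(BJ)/def2-SVP in the gas phase for the methyl member, 2.9 kcal/mol, and that for the dimethoxymethyl member, 2.6 kcal/mol, are about the same.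

Now take the two transition states. The group stands on C6. The next bond to ask about is C6-C4. How long is it? One structure has C6-C4 at 2.38 Å and O5-C3 at 2.06 Å at the transition state of the dimethoxymethyl member. The other has C6-C4 at 2.39 Å and O5-C3 at 2.00 Å at the transition state of the methyl member.

You will want a measure of how far each bond has come, and here it is: the bond orders are of Wiberg's kind, in the IAO basis, at B3LYP-D3(BJ)/def2-SVP. How evenly do the two forming bonds move? O5-C3 and C6-C4 are about equally far along at the transition state of the dimethoxymethyl member, and at the transition state of the methyl member, O5-C3 and C6-C4 are about equally far along. Now set the two members side by side: the two members are about the same in the C6-C4 distance, the mean share of their change in bond order that the two forming bonds have made and the synchronicity, all at the transition state. And where on the path do these structures stand? The transition state is early in both members.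

Where does each member end up? The reaction energy in electronic energy between the separate, relaxed molecules of the two sides at ωB97M-V/def2-TZVP//B3LYP-D3(BJ)/def2-SVP in the gas phase for the dimethoxymethyl member, -62.2 kcal/mol, is lower than that for the methyl member, -59.5 kcal/mol.

One bond remains to be compared, O5-C3. O5-C3 at the transition state of the methyl member, 2.00 Å, is shorter than that bond at the transition state of the dimethoxymethyl member, 2.06 Å.

Does any distance at the transition state go along with the barrier?

In this pair the lower barrier in electronic energy above the separated molecules at ωB97M-V/def2-TZVP//B3LYP-D3(BJ)/def2-SVP in the gas phase goes with the shorter O5-C3 distance at the transition state.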